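`C[C@@H:3]1[C:4](=O)[CH:6]=[C:7]1c1c(F)c(F)c(F)c(F)c1F`

What does exchanging the pentafluorophenyl group on C7 for a 3-cyanophenyl group do to the opening of this four-membered ring? That exchange is the single change between the two structures. The pentafluorophenyl member is `C[C@@H:3]1[C:4](=O)[CH:6]=[C:7]1c1c(F)c(F)c(F)c(F)c1F`, and the 3-cyanophenyl member is `C[C@@H:3]1[C:4](=O)[CH:6]=[C:7]1c1cccc(C#N)c1`. The pentafluorophenyl ring carries five fluorine atoms, and the 3-cyanophenyl ring carries one cyano group and four hydrogens. The methyl group on C3, the carbonyl oxygen on C4 and the hydrogen on C6 are common to both members.

The step, drawn for the pentafluorophenyl member, is `C[C@@H:3]1[C:4](=O)[CH:6]=[C:7]1c1c(F)c(F)c(F)c(F)c1F>>C/[CH:3]=[C:7](/c1c(F)c(F)c(F)c(F)c1F)[CH:6]=[C:4]=O`. The 3-cyanophenyl member is drawn in the same way. The ring consists of C3, C4, C6 and C7. One bond breaks, C4-C3. C4-C6 rises to a double bond, C7-C3 rises to a double bond, and C6-C7 drops to a single bond. The open chain ends in a ketene at C4. The varied group stands on neither end of the breaking bond: it sits on C7, next to C3.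

Two questions are open. How high is the barrier with each group on C7? And what does each transition state look like around the breaking bond?

Barriers are counted from the reactant at its lowest located minimum; unless something else is named they are given in electronic energy, in the gas phase, at ωB97M-V/def2-TZVP//B3LYP-D3(BJ)/def2-SVP. For this pair, going from the pentafluorophenyl member to the 3-cyanophenyl member lowers the barrier in electronic energy above the reactant at its lowest located minimum at ωB97M-V/def2-TZVP//B3LYP-D3(BJ)/def2-SVP in the gas phase by 2.6 kcal/mol, from 33.7 kcal/mol to 31.1 kcal/mol.

Now the transition states. Bond orders are Wiberg bond orders in the IAO basis and charges are IAO charges, at B3LYP-D3(BJ)/def2-SVP. The group stands on C7, beside C3. The bond to look at is C4-C3, and with it the charges on its two carbon ends. In the calculation, the two members are about the same in the share of its change in bond order that C4-C3 has made, the charge on C4 and the charge on C3, all at the transition state.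

Where does each step end, measured against its own ring? For the open chains, the reaction energy in electronic energy between the reactant and the product, each at its lowest located minimum at ωB97M-V/def2-TZVP//B3LYP-D3(BJ)/def2-SVP in the gas phase for the pentafluorophenyl member, 1.3 kcal/mol, and that for the 3-cyanophenyl member, 0.7 kcal/mol, are about the same.

How far does the effect on the barrier hang on the level of theory? At the level of the geometries, the barrier in electronic energy above the reactant at its lowest located minimum at B3LYP-D3(BJ)/def2-SVP in the gas phase for the pentafluorophenyl member, 30.7 kcal/mol, is higher than that for the 3-cyanophenyl member, 28.2 kcal/mol.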